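To the forecaster, the step looked like a group transfer in which a ring bond of the four-membered carbocycle would play the part usually played by a carbon-carbon double bond. The forecaster reasoned that the imine would take the role of the acceptor of both a carbon and a hydrogen. The forecaster pictured a cyclic array of the reacting atoms in which all the changes would be tightly coupled. It reasoned that breaking a carbon-carbon and a carbon-hydrogen single bond in one step should be costly. The forecaster thought that opening the small ring would ease this cost, and it thought that the methyl groups would help the developing double bond. The forecaster judged that the imine would be a fair acceptor but that nothing in either molecule would be specially activated, so a high barrier was expected. The new carbon-carbon contact was expected to be long at the saddle point, and the hydrogen was expected to stand roughly midway between its old carbon and the nitrogen. The forecaster concluded that the bonds would all be partly made or partly broken, so a central transition state was guessed.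

The structures themselves fix the bookkeeping. The whole step is `CC1C[CH2:6][CH:2]1[CH3:8].[NH:9]=[CH2:1]>>CC(C[CH2:6][CH2:1][NH2:9])[CH:2]=[CH2:8]`, and partner A is `CC1C[CH2:6][CH:2]1[CH3:8]`, which bears C2, H8, C6 and C8, and partner B is `[CH2:1]=[NH:9]`, which bears C1 and N9. In partner A the atoms C6 and C2 are neighbours in a ring of four carbons, and C8 is the methyl carbon on C2 that carries H8. C1-C6 forms and N9-H8 forms, while C6-C2 breaks and C8-H8 breaks. C2-C8 rises to a double bond and C1-N9 drops to a single bond. The product `[CH2:8]=[CH:2]C(C)C[CH2:6][CH2:1][NH2:9]` is an open chain with a terminal alkene at one end and a primary amine at the other. At the transition state the reacting atoms C1, C6, C2, C8, H8 and N9 make a ring of six.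

The question of geometry comes next. For the carbon-carbon contact between the two partners, the optimised saddle point has C1-C6 at 2.34 Å at the transition state, against C1-C6 at 1.54 Å at the product end of the path. On this distance, the blind forecast of 2.20 Å for C1-C6 at the transition state is 0.14 Å shorter than the calculated value and counts as a hit. The hydrogen in flight is located by two lengths: the saddle point shows C8-H8 at 1.27 Å and N9-H8 at 1.42 Å. The forecast of 1.40 Å for N9-H8 is 0.02 Å shorter than the calculated value and counts as a hit. The ring bond that opens stands as C6-C2 at 2.29 Å, compared with C6-C2 at 1.56 Å at the reactant end of the path.

How high does the saddle point lie? A convention is needed here: unless something else is named, an energy here is an electronic energy at ωB97M-V/def2-TZVP on geometries from B3LYP-D3(BJ)/def2-SVP in the gas phase, and a barrier is counted from the complex of the two partners. A split of the climb between the two molecules is available at the level of the geometry: the 75.0 kcal/mol of electronic energy to distort partner A, the 5.5 kcal/mol of electronic energy to distort partner B and the electronic interaction energy of -13.3 kcal/mol between them add up to the barrier of 67.2 kcal/mol in electronic energy above the separated molecules at B3LYP-D3(BJ)/def2-SVP in the gas phase. Within that split, the electronic distortion energy of partner B at B3LYP-D3(BJ)/def2-SVP in the gas phase, 5.5 kcal/mol, is smaller than that of partner A, 75.0 kcal/mol. The calculation then finds a barrier of 78.8 kcal/mol in electronic energy above the complex of the two partners at ωB97M-V/def2-TZVP//B3LYP-D3(BJ)/def2-SVP in the gas phase. For the height of the climb, the blind forecast of 40.0 kcal/mol for the barrier in electronic energy above the complex of the two partners at ωB97M-V/def2-TZVP//B3LYP-D3(BJ)/def2-SVP in the gas phase lies 38.8 kcal/mol under the calculated value. The step ends with a reaction energy in electronic energy between the minima at the two ends of the path at ωB97M-V/def2-TZVP//B3LYP-D3(BJ)/def2-SVP in the gas phase that comes to -19.4 kcal/mol.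

What remains is how far each bond has come at the saddle point. As to the measures used, the bond orders are of Wiberg's kind, in the IAO basis and the charges are IAO charges, at B3LYP-D3(BJ)/def2-SVP. Among the forming bonds, C1-C6 has covered 35% of the way to its product bond order at the transition state and N9-H8 has covered 37% of the way to its product bond order. Among the breaking bonds, C6-C2 has covered 54% of the way to its product bond order and C8-H8 has covered 42% of the way to its product bond order. Over the set, on average the four forming and breaking bonds stand at 42% of their change in bond order, and the analysis yields a synchronicity of 0.90 at the transition state. Concerning the place of the saddle point along the path, the blind forecast that the transition state would be central holds: the saddle point is central.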